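Which bonds change in the step `C[C:8](C)=[N:3][N:4](C)[CH2:7]C>>C[C:8](C)=[N+:3]([N-:4]C)[CH2:7]C`, and where does its barrier stand in its class?

On the left, N4 bears three groups: a methyl group, an ethyl group bound through its methylene carbon C7, and the neighbouring nitrogen N3. N3 is joined to C8 by a double bond, and C8 carries two methyl groups. The reactant is a hydrazone of acetone. Neither nitrogen bears a hydrogen, no atom bears a formal charge, and the molecule has no ring. What is called its class here: steps of two public data sets, computed anew, whose bonds form, break and change in order between the same elements and in the same pattern as this one's.

The step has one molecule on each side, and both sides hold the same atoms, so it is a rearrangement. The group that changes its place is the ethyl group: C7-N4 breaks and C7-N3 forms, in the same step. C7 keeps its methyl group and its two hydrogens. The nitrogen-nitrogen bond is drawn single on both sides, and C8 and N3 are drawn with a double bond on both sides. The methyl group on N4 and the two methyl groups on C8 stay where they are. New in the product is the bond that ties the ethyl group to N3, which now has three neighbours, C7, C8 and N4, and bears a formal positive charge. N4 now has two neighbours, its methyl group and N3, and bears a formal negative charge. The two charges cancel, and the product is neutral overall, with no ring.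

Both barriers are electronic energies in the gas phase, counted from the minimum at the reactant end of the path, on geometries from B3LYP-D3(BJ)/def2-SVP. From B3LYP/def2-SVP to B3LYP-D3(BJ)/def2-SVP this step's barrier goes from 84.3 kcal/mol to 84.5 kcal/mol: by +0.2 kcal/mol. For that change the class's median is +0.3 kcal/mol over 59 steps computed alike; eight of ten lie between -0.6 kcal/mol and +0.7 kcal/mol; this step lies inside that span. A small median move, +0.3 kcal/mol: what counts on a next step of this class computed alike is the allowance, 0.9 kcal/mol around the barrier at B3LYP/def2-SVP with the median added: it held in eight of ten or more of these steps. On this step itself 84.3 kcal/mol with the median added gives 84.6 kcal/mol, 0.1 kcal/mol from the 84.5 kcal/mol at B3LYP-D3(BJ)/def2-SVP: within that allowance; taken as it is, the barrier at B3LYP/def2-SVP misses that at B3LYP-D3(BJ)/def2-SVP by 0.2 kcal/mol; this step is itself among the 59 steps counted.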